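`C[N:4]([C:9](C1CC1)=[O:3])[SiH:6](C)C>>C/[N:4]=[C:9](\C1CC1)[O:3][SiH:6](C)C`

`C[N:4]([CH:9]=[O:3])[SiH:6](C)C>>C/[N:4]=[CH:9]/[O:3][SiH:6](C)C`

As drawn, from left to right, either reaction is a 1,3-shift of a silyl group from nitrogen to oxygen.

The two structures differ in one group, the one on C9: a cyclopropyl ring in the cyclopropyl member, a hydrogen atom in the hydrogen member. Everything else in the two reactants is drawn alike. Each reactant is an amide: C9 carries a double bond to O3 and a single bond to N4, and N4 bears a methyl group as well as a dimethylsilyl group, whose silicon atom Si6 holds two methyl groups and one hydrogen. In both members the bond Si6-O3 forms and the bond Si6-N4 breaks. In the same step, as drawn, N4-C9 rises to a double bond and C9-O3 drops to a single bond. C9 is the middle atom of the chain N4, C9, O3, and as drawn it has no bond formed or broken. The varied group therefore sits directly next to the two atoms that exchange Si6. The products are silyl imidates: N4 carries the methyl group and a double bond to C9, O3 links C9 to Si6, and C9 keeps its cyclopropyl ring or its hydrogen atom.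

Gaps of 1.0 kcal/mol or less are left uncalled; every barrier below is computed at B3LYP-D3(BJ)/def2-SVP in the gas phase; the two barriers have the same kind of zero: the reactant at its lowest located minimum; the geometries come from B3LYP-D3(BJ)/def2-SVP for both kinds of energy, the harmonic frequencies from the same level; for the free energies every molecule counts as an ideal gas at 1 atm and 298.15 K. The cyclopropyl member comes to a barrier of 15.0 kcal/mol in electronic energy, the hydrogen member to one of 20.0 kcal/mol, a gap of 5.0 kcal/mol with the cyclopropyl member as the lower. The cyclopropyl member's barrier stands at 14.7 kcal/mol and the hydrogen member's at 20.2 kcal/mol in free energy: the two lie 5.5 kcal/mol apart, and the cyclopropyl member has the lower barrier. Between electronic energy and free energy the two barriers move by -0.3 kcal/mol (the cyclopropyl member) and +0.2 kcal/mol (the hydrogen member); taken as the hydrogen member's barrier less the cyclopropyl member's, the gap is +5.0 kcal/mol in electronic energy and +5.5 kcal/mol in free energy, a move of 0.5 kcal/mol. Among 236 counted pairs that 163 reactions of the class form, a gap moves by 0.5 kcal/mol in the median where a barrier moves by 0.6 kcal/mol (sizes alone), and by 1.2 kcal/mol or less in eight pairs of ten; where the gap is called in electronic energy, in 158 pairs, the order holds in free energy in 127, turns in 2 and is too close to call in 29; this pair is among those counted. If a further pair of this class is in question, the gap in electronic energy stands for the gap in free energy, give or take 1.2 kcal/mol in eight cases of ten; a single barrier moves further, though by less than twice as much: 0.6 kcal/mol in the median against 0.5 kcal/mol; how true the harmonic treatment is lies outside these numbers. For this pair the gap's move is 0.5 kcal/mol: within the 1.2 kcal/mol that covers eight cases of ten; the cyclopropyl member has the lower barrier in electronic energy and in free energy alike: the order holds.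

How often such an estimate holds was counted on some computed cases of the class; for further cases it may hold less often.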